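Groups at the reacting atoms, as drawn: `C[S:6]c1cc(F)cc(F)c1.C1CC1[C:8](=[O:7])[O:1][OH:4]>>C[S@:6](c1cc(F)cc(F)c1)=[O:4].C1CC1[C:8]([OH:7])=[O:1]`. The step drawn here, read from left to right, is an oxidation of a sulfide or thiophene at sulfur by a peracid. The sulfide's S6 carries a methyl group and a phenyl ring, and that ring has two fluorine atoms, each meta to the ring carbon bonded to S6. In the peracid, C8 carries a cyclopropyl group, a three-membered carbon ring, and it has a double bond to O7 and a single bond to O1. O1 is bonded to O4, and O4 carries H4, so the chain from C8 runs through O1 and O4 and ends at H4. O7 and H4 belong to the same molecule, and O4 is the oxygen that S6 receives. The carbons of the methyl group, the phenyl ring and the cyclopropyl group appear in none of the bonds that change; every change lies among S6, O4, O1, C8, O7 and H4. Two bonds form, S6-O4 and H4-O7. Two bonds break, O4-O1 and O4-H4. O4 thus parts from both of its old partners and gets S6 as its new one, while H4 passes from O4 to O7. At the carbon end, O1-C8 rises to a double bond and C8-O7 drops to a single bond. New in the products: S6 bears a double bond to O4, drawn with a defined configuration at sulfur, and C8 now ends a carboxylic acid with O1 as its carbonyl oxygen and the former H4 on O7. Both barriers are electronic energies in the gas phase, counted from the separated molecules, on geometries from B3LYP-D3(BJ)/def2-SVP. This step's barrier reads 7.3 kcal/mol at B3LYP-D3(BJ)/def2-SVP and 18.4 kcal/mol at ωB97M-V/def2-TZVP, a move by +11.1 kcal/mol. Its class, 68 steps computed alike, has a median of +10.6 kcal/mol for that change, with eight of ten from +9.8 kcal/mol to +12.3 kcal/mol: this step lies inside that span. Add the class's median to a barrier at B3LYP-D3(BJ)/def2-SVP: in eight of ten or more of these steps the sum lay within 1.7 kcal/mol of the barrier at ωB97M-V/def2-TZVP; on a next step of the class allow for as much. For this step the sum is 17.9 kcal/mol and the barrier at ωB97M-V/def2-TZVP 18.4 kcal/mol: 0.5 kcal/mol apart, within the allowance; without the median added the miss is 11.1 kcal/mol; this step is one of the 68 steps counted.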